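The exam question: in the step `[C@H]1([C@@H]([C@@H](O)[C@@H](O)[C@@H](N1[C:8]([O:3][C:5]([CH3:1])(C)C)=[O:6])CO)O)CCC(O)=O>>C[C:5](C)=[CH2:1].OC[C@H]1[C@@H]([C@H](O)[C@@H](O)[C@H](N1[C:8](=[O:3])[OH:6])CCC(=O)O)O`, which bonds change, what does the transition state look like, and how high is the barrier?

C5 bears two methyl groups, the methyl carbon C1 and the oxygen O3. H1 sits on C1. O3 links C5 to the carbonyl carbon C8, which also bears the doubly bonded O6 and the ring nitrogen. Comparing the two sides of the drawing, C5-O3 and C1-H1 break, and O6-H1 forms. C8-O6 turns into a single bond, while O3-C8 and C5-C1 each rise to a double bond. The drawing shows a loss of isobutene from a tert-butyl carbamate.

The forecaster reasoned that the tertiary centre C5 should stabilise positive charge well. It expected C5-O3 to stretch far ahead of the proton transfer. The forecaster pictured a transition state with cation-like character at C5. It expected only a moderate stretch of C1-H1, with the proton somewhat nearer to carbon. The forecaster thought the ring nitrogen should make O6 more basic and lower the barrier slightly. It reasoned that charge separation should be costly in the gas phase, and it concluded that this cost should make the barrier high.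

The answer on geometry comes from setting the structures side by side. The Wiberg bond orders come from GFN2-xTB. The reactant has a C5-O3 distance of 1.46 Å at the reactant end of the path and C1-H1 measuring 1.09 Å at the reactant end. The transition state has 1.36 Å for O6-H1 and 2.13 Å for C5-O3 and 1.27 Å for C1-H1. The forecast of 2.40 Å for C5-O3 turned out 0.27 Å too long. The forecast of 1.27 Å for C1-H1 came out right to the printed digit. The product side has O6-H1 measuring 0.98 Å at the path's end.

Bond orders complete the description of the saddle point. For the two bonds that break and the one that forms, the calculation returns an O6-H1 bond order of 0.31 at the transition state, a C5-O3 bond order of 0.24 and a C1-H1 bond order of 0.52. Around C8 there is a C8-O6 bond order of 1.32 and an O3-C8 bond order of 1.41. The carbon skeleton of the departing fragment shows a C5-C1 bond order of 1.36.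

The last part of the question concerns energy. Both geometries and energies were taken from OrbMol v2 (a neural network potential). The potential aims to copy ωB97M-V/def2-TZVPD. Electronic energies were corrected by a small network trained on related steps at the potential's target DFT level. Gas-phase free energy (low modes treated after Grimme, 298 K, 1 atm) is meant, counted from the starting minimum. The step has a barrier that comes to 36.6 kcal/mol. The blind guess of 37.0 kcal/mol for the barrier was 0.4 kcal/mol too high. The balance of the step is an 8.4 kcal/mol reaction energy between the path's two minima, where the products remain together as one complex. One starting conformer lies behind the barrier. The correction enters the electronic energy only, and the thermal terms are the potential's own.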